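`C/[N:7]=[C:6](\c1ccco1)[O:8][C:9](C)=O`

Which bonds change in this step, and how far is its barrier corrected?

The bonds to make and break are N7-C9 and O8-C9, in `C/[N:7]=[C:6](\c1ccco1)[O:8][C:9](C)=O>>C[N:7]([C:6](c1ccco1)=[O:8])[C:9](C)=O`. The step drawn here, read from left to right, is a Mumm rearrangement. The reactant, `C/[N:7]=[C:6](/[O:8][C:9](C)=O)c1ccco1`, is a single neutral molecule with C6 at its centre. C6 is double-bonded to N7 and single-bonded to O8, and it carries a furan ring, joined through the ring carbon beside the ring oxygen. N7 bears a methyl group. O8 links C6 to C9, the carbonyl carbon of an acetyl group, and C9 carries a methyl group besides its doubly bonded oxygen. N7 and C9 have no bond between them in the reactant; the chain that connects them runs through C6 and O8. In the step, N7-C9 forms and O8-C9 breaks. C6-N7 drops to a single bond, and C6-O8 rises to a double bond. The product, `C[C:9](=O)[N:7](C)[C:6](=[O:8])c1ccco1`, is an imide: N7 now bears the methyl group, C6 and C9, and O8 is the carbonyl oxygen of C6.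

In the steps of this class one molecule passes through the saddle point; either barrier is a height above the reactant at its lowest located minimum; energies, harmonic frequencies and geometries are from B3LYP-D3(BJ)/def2-SVP, gas phase. The zero-point energy is the vibrational energy left at absolute zero; the saddle point's share less the starting point's is added to the electronic barrier. A correction of -0.7 kcal/mol leads from this step's barrier of 17.5 kcal/mol in electronic energy to 16.8 kcal/mol with zero-point energy. -0.8 kcal/mol is the median correction over 155 of the class's steps, and -1.1 kcal/mol to -0.6 kcal/mol holds four in five of them; the step told here lies inside that range. A margin of 0.3 kcal/mol around the electronic barrier less 0.8 kcal/mol took in at least four in five of these steps: keep it for a further step. 17.5 kcal/mol less 0.8 kcal/mol leaves 16.7 kcal/mol; computed: 16.8 kcal/mol; the gap, 0.1 kcal/mol, lies inside the margin.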